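I read the structures: `c1(cccc([c:7]1[O-:6])NC(=O)Nc1ccccc1)[N+](=O)[O-].[CH3:4][Br:9]>>[N+]([O-])(c1cccc([c:7]1[O:6][CH3:4])NC(Nc1ccccc1)=O)=O.[Br-:9]`.

The forecaster pictured O6 attacking C4 from the side opposite Br9. I read the rest of the drawing myself. The substrate has a six-membered ring, and C7 in that ring bears O6. O6 carries the formal negative charge. One ring neighbour of C7 bears a nitro group. The other bears a urea nitrogen, and the far nitrogen of the urea bears a phenyl ring. The bromomethane brings C4 and Br9. The O6-C4 bond forms and the C4-Br9 bond breaks. The change drawn is an SN2 attack on an alkyl halide by an aryloxide.

Now I commit to the forecaster's argument, one step at a time. The forecaster reasoned that O6 was a poor nucleophile for an anion. It reasoned that the charge was spread into the ring and on into the nitro group. It thought that a simple alkoxide would meet almost no barrier. Here it expected the electronic energy of the transition state to lie above the separated partners because the anion was so delocalized. It assumed that joining two molecules would carry a further cost in free energy. It thought that this cost would come from lost entropy. Those two costs should make up its barrier.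

For the geometry, the forecaster expected a fairly central transition state. It expected C4-Br9 to be stretched beyond its length in the reactant. It expected O6-C4 to remain beyond its length in the product.

That is the forecast. Now I go to the calculation, and I begin with the height. Gas-phase free energy (low modes after Grimme, 298 K, 1 atm) is meant, counted from the isolated molecules, except where stated. Both geometries and energies were produced by OrbMol v2, which is a neural network potential. For this step the calculation gives a barrier that comes to 22.4 kcal/mol. The blind forecast of 16.0 kcal/mol for the barrier lay 6.4 kcal/mol too low. Across the whole step I find a reaction energy of 13.9 kcal/mol between the separate, relaxed molecules of both sides. The path was traced from one initial conformer.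

I move on to the bonds. Charges and Wiberg bond orders were taken from GFN2-xTB. The saddle point carries an O6-C4 bond order of 0.31 in the transition structure and a C4-Br9 bond order of 0.58. I check the ring oxygen's own bond as well, and C7-O6 shows a C7-O6 bond order of 1.33. The three atoms of the displacement show O6-C4-Br9 at 171° at the saddle point.

I want the lengths now, one bond at a time. I take C4-Br9 next. The reactant has a C4-Br9 distance of 1.95 Å at the path's start. The saddle point has C4-Br9 at 2.39 Å in the transition structure. The guess of 2.31 Å for C4-Br9 came out 0.08 Å too short.

I turn to O6-C4. The product shows an O6-C4 separation of 1.44 Å at the path's end. The saddle point shows O6-C4 measuring 2.01 Å in the transition structure. The guess of 2.00 Å for O6-C4 proved 0.01 Å too short. The potential was fitted to ωB97M-V with def2-TZVPD. In a polar solvent, which stabilises the halide ion, such an alkylation as a rule runs downhill; the uphill reaction energy holds for the gas phase.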